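Which groups sit at the reacting atoms of `C#[C:2][C:1](=O)[N:9](C)[C:7](=O)O>>C[N:9]=[C:1]=O.C#[C:2][C:7](=O)O`? N9 bears a methyl group and two carbonyl carbons, C1 and C7. C1 also bears C2, the inner carbon of a terminal alkyne, and C7 also bears a hydroxyl group. This step is classed by the bonds that change in it: a carbon-carbon bond forms, a carbon-carbon bond breaks, a carbon-nitrogen bond breaks and a carbon-nitrogen single bond becomes a double bond; the other members are steps that start from one molecule, taken from two public data sets and computed anew, that share this pattern. The sorting looks at the changing bonds and at which of them share an atom, at nothing beyond in the molecule; the members hold up to 10 non-hydrogen atoms.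

What is the reactant? It is one open-chain molecule, a carbamic acid whose nitrogen carries, beside the methyl group, the acyl group of propiolic acid. Along the chain, the alkyne carbon C2 stands three bonds from C7, with C1 and N9 between them. C2 is joined by its triple bond to the terminal carbon, which bears a hydrogen.

Which bonds change? C1-C2 breaks and N9-C7 breaks. C7-C2 forms, and N9-C1 rises to a double bond. At the saddle point C1, C2, C7 and N9 make up a ring of four atoms.

What comes out? Two molecules leave the step: methyl isocyanate, whose C1 now bears double bonds to N9 and to its oxygen, and propiolic acid, whose C7 now bears the alkyne carbon C2.

Counted from the minimum at the reactant end of the path: electronic energies, gas phase, geometries from B3LYP-D3(BJ)/def2-SVP throughout. This step's barrier reads 73.4 kcal/mol at B3LYP/def2-SVP and 73.7 kcal/mol at B3LYP-D3(BJ)/def2-SVP, a move by +0.3 kcal/mol. Its class, 162 steps computed alike, has a median of -0.6 kcal/mol for that change, with eight of ten from -1.7 kcal/mol to +0.2 kcal/mol: this step lies over the upper end of that span. Here the allowance outweighs the class's median move, -0.6 kcal/mol; for a next step computed alike expect the barrier at B3LYP-D3(BJ)/def2-SVP within 1.1 kcal/mol of its barrier at B3LYP/def2-SVP plus the class's median: eight of ten or more of the counted steps lay inside. Taken as it is, this step's barrier at B3LYP/def2-SVP misses the one at B3LYP-D3(BJ)/def2-SVP by 0.3 kcal/mol; with the median added it reads 72.8 kcal/mol and misses by 0.9 kcal/mol: within the allowance; for this one step adding the median widens the miss; that allowance is the span's longer side from the median: a step can lie beyond the end nearer the median and within the allowance. This step belongs to the 162 steps counted.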